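In `[CH2:7]=[CH:6][CH:3]=[CH2:2].C1CC1[CH:1]=[O:5]>>C1CC1[C@H:1]1[CH2:7][CH:6]=[CH:3][CH2:2][O:5]1`, the bonds to be made are C7-C1 and C2-O5.

The step drawn here, read from left to right, is a hetero-Diels-Alder reaction of a diene with a heterodienophile.

What are the two molecules on the left? The diene `[CH2:7]=[CH:6][CH:3]=[CH2:2]` is an open chain of four carbons, with double bonds at C7-C6 and C3-C2 and a methylene end at each of C7 and C2. The heterodienophile `C1CC1[CH:1]=[O:5]` is an aldehyde: C1 is double-bonded to O5 and carries a hydrogen and a cyclopropyl group.

What stands on the right? The product `C1CC1[C@H:1]1[CH2:7][CH:6]=[CH:3][CH2:2][O:5]1` is a six-membered ring of five carbons and the oxygen O5.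

What becomes of the bonds already present? None is lost outright. C7-C6 drops to a single bond. C3-C2 drops to a single bond. C1-O5 drops to a single bond. C6-C3 rises to a double bond.

What sits at the reacting atoms in the product? C1 bears the hydrogen and the cyclopropyl group and is drawn with one configuration. C7 and C2 are ring methylene groups.

Reaction energies are differences between the separate, relaxed molecules of the two sides; both levels are run on one set of geometries, from B3LYP-D3(BJ)/def2-SVP; all energies are electronic energies in the gas phase. From B3LYP/def2-SVP to B3LYP-D3(BJ)/def2-SVP this step's reaction energy goes from -17.0 kcal/mol to -22.6 kcal/mol: a shift of -5.6 kcal/mol. Among the 648 steps counted for this class, shifts run from -8.3 kcal/mol to -5.1 kcal/mol in eight cases of ten, with a median of -6.7 kcal/mol; this step, one of those counted, lies inside that span. On a further step of the class, the reaction energy at B3LYP-D3(BJ)/def2-SVP is estimated as the one at B3LYP/def2-SVP less 6.7 kcal/mol; 1.6 kcal/mol is the margin, that span's farthest reach from its median; what the margin covers is the shift's spread among the counted steps, not the error of either level. Worked on this step, -17.0 kcal/mol less 6.7 kcal/mol makes -23.7 kcal/mol, where B3LYP-D3(BJ)/def2-SVP gives -22.6 kcal/mol, 1.1 kcal/mol away, inside the margin.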